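The ring of atoms in which the bonds change comes straight from the drawn reaction: `[CH:1]#[N+:2][NH-:6].CO/[CH:8]=[CH:3]/C>>CO[C@H:8]1[NH:6][N:2]=[CH:1][C@@H:3]1C`. As drawn, from left to right, this step is a 1,3-dipolar cycloaddition of a nitrile imine to an alkene. At the saddle point that ring holds five atoms: C1, N2 and N6 from the nitrile imine, C3 and C8 from the alkene.

Take the nitrile imine, `[CH:1]#[N+:2][NH-:6]`, atom by atom. Its three heavy atoms stand in a chain. C1 is the end carbon and carries one hydrogen, and a triple bond joins it to N2. N2 sits in the middle, carries the formal plus charge and has no hydrogen. N6, at the other end, carries the formal minus charge and one hydrogen. Hydrogen is all that this chain carries at its two ends, with no aryl or alkyl group anywhere on it.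

The alkene, `C/[CH:3]=[CH:8]/OC`, has a trans double bond between C3 and C8. C8 carries a methoxy group and one hydrogen. C3 carries a methyl group and one hydrogen.

Two new bonds form between the partners. C1-C3 forms, joining the end carbon of the nitrile imine to the alkene carbon with the methyl group. N6-C8 forms, joining the end nitrogen to the alkene carbon with the methoxy group. In the same step C1-N2 drops to a double bond and C3-C8 drops to a single bond. The formal charges on N2 and N6 are gone as drawn.

The product, `CO[C@H:8]1[NH:6][N:2]=[CH:1][C@@H:3]1C`, is a neutral five-membered ring with two neighbouring nitrogens. C3 and C8 are now stereocentres, each drawn with a defined configuration.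

Both barriers count from the separated molecules, at B3LYP-D3(BJ)/def2-SVP, with geometries and harmonic frequencies of that level, as ideal gases at 298.15 K and 1 atm each; in this class two molecules meet at the saddle point. From electronic to Gibbs free energy a barrier adds three changes: zero-point energy, thermal enthalpy, and entropy times minus the temperature. This reaction's barrier: 6.6 kcal/mol in electronic energy, 19.2 kcal/mol in free energy; the correction is +12.6 kcal/mol. The entropy term alone comes to +11.9 kcal/mol: at the saddle point two molecules move as one unit, and free motion has turned into vibration. Four in five of 176 counted reactions of the class show a correction from +12.5 kcal/mol to +14.3 kcal/mol, median +13.2 kcal/mol; here it lies inside that range. For a further reaction of the class: its electronic barrier plus 13.2 kcal/mol, margin 1.1 kcal/mol: enough in at least four of five counted reactions. This reaction's own sum, 19.8 kcal/mol, misses the computed 19.2 kcal/mol by 0.6 kcal/mol: inside the margin.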